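The bonds to be made in `C/[N:9]=[N+:6](\C)[N-:3]c1cccc(F)c1.C[C:5]#[CH:7]>>C[N:9]1[N:6](C)[N:3](c2cccc(F)c2)[CH:7]=[C:5]1C` are N9-C5 and N3-C7, and the drawing shows no bond breaking outright. The step drawn here, read from left to right, is a 1,3-dipolar cycloaddition of an azimine to an alkyne. Partner A is `C/[N:9]=[N+:6](\C)[N-:3]c1cccc(F)c1`, which bears N3, N6 and N9, and partner B is `[CH:7]#[C:5]C`, which bears C5 and C7.

Read the two sides against each other. N9-N6, drawn double on the left, drops to a single bond. C5-C7, drawn triple on the left, ends up double in the new ring. The product ring holds five atoms: N9, N6, N3, C7 and C5. On partner A, N9 carries a methyl group, the middle atom N6 carries another, and N3 carries the fluorophenyl ring. N6 is drawn with the positive formal charge and N3 with the negative one. On partner B, C5 carries a methyl group and C7 a hydrogen. As drawn, the methyl-bearing nitrogen N9 meets the methyl-bearing carbon C5, and the aryl-bearing nitrogen N3 meets C7.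

That leaves some practical questions. Do the two new bonds grow at the same pace, or does one run ahead? Does either partner hand electrons to the other? What does each partner pay to bend into shape, and how high is the climb?

Start with the geometry. At the transition state the reacting atoms form a ring of five atoms, and the optimised structure has N9-C5 at 2.12 Å and N3-C7 at 2.16 Å at the transition state. For comparison, the finished ring has N9-C5 measuring 1.40 Å at the product end of the path and N3-C7 measuring 1.44 Å.

How far has each bond come? The bond orders are of Wiberg's kind, in the IAO basis and the charges are IAO charges, at B3LYP-D3(BJ)/def2-SVP. The two new links show N9-C5 with a bond order of 0.36 at the transition state and N3-C7 with a bond order of 0.33. The remaining ring bonds show N9-N6 with a bond order of 1.28, C5-C7 with a bond order of 2.45 and N6-N3 with a bond order of 1.26. On average the two forming bonds stand at 33% of their change in bond order. On the question of pace, at the transition state, N9-C5 and N3-C7 are about equally far along. Along the path N3-C7 and N9-C5 change together, and the path runs in one stage. Where does this point lie between the two ends? This is an early transition state.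

Next, the electrons. The calculation places a net charge of 0.01 e on partner A at the transition state and a net charge of -0.01 e on partner B at the transition state.

Now for the cost. Energies are given in electronic energy at ωB97M-V/def2-TZVP//B3LYP-D3(BJ)/def2-SVP in the gas phase, unless something else is named, and a barrier is counted from the separated molecules. On the bending, the electronic distortion energy of partner A at B3LYP-D3(BJ)/def2-SVP in the gas phase, 16.0 kcal/mol, is larger than that of partner B, 12.1 kcal/mol. Set against this bill is an electronic interaction energy of -13.6 kcal/mol between the two distorted partners at the transition state at B3LYP-D3(BJ)/def2-SVP in the gas phase. The step has to pass a 17.8 kcal/mol barrier in electronic energy above the separated molecules at ωB97M-V/def2-TZVP//B3LYP-D3(BJ)/def2-SVP in the gas phase. Where the step ends is given by a reaction energy in electronic energy between the separate, relaxed molecules of the two sides at ωB97M-V/def2-TZVP//B3LYP-D3(BJ)/def2-SVP in the gas phase that comes to -56.9 kcal/mol.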